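Start with what you can read off the drawings. The nitrone `COC(=O)C[N+:5](=[CH2:4])[O-:6]` carries a methylene with an ester group on N5, while C4 is a bare methylene end and O6 bears the formal negative charge. One alkene is `CO[CH:8]=[CH2:9]`, with a methoxy group on C8 and a plain methylene end at C9. The other is `O=[N+]([O-])[CH:8]=[CH2:9]`, with a nitro group on C8 and again a methylene end at C9. What must happen? Here is the methoxy reaction as drawn: `COC(=O)C[N+:5](=[CH2:4])[O-:6].CO[CH:8]=[CH2:9]>>COC(=O)C[N:5]1[CH2:4][C@@H:8](OC)[CH2:9][O:6]1`. C4-C8 forms, O6-C9 forms, and a ring of five atoms closes; the nitro reaction forms the same two bonds. The one change sits right on C8, an atom that gains a bond.

What would you expect from the structures alone? The forecaster reasoned that the methoxy group would make the alkene electron rich, with its nucleophilic end at C9. It reasoned that C9 would naturally pair with C4, and that the bonds drawn here would therefore be a mismatch. The forecaster thought that the nitro group would be a strong activator and would make C9 electrophilic. It argued that pairing C9 with a nucleophilic O6 would give a polarized arrangement that such an acceptor should prefer. The forecaster expected the nitro member to have the lower barrier, and it guessed a size for the gap.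

Unless something else is named, barriers are counted from the separated molecules and given in electronic energy, in the gas phase, at ωB97M-V/def2-TZVP//B3LYP-D3(BJ)/def2-SVP. Each member's transition state is the exo one; the endo paths are not compared here. As for the two members, the blind forecast that the nitro member would have the lower barrier holds: the barrier in electronic energy above the separated molecules at ωB97M-V/def2-TZVP//B3LYP-D3(BJ)/def2-SVP in the gas phase for the methoxy member, 17.9 kcal/mol, is higher than that for the nitro member, 4.9 kcal/mol. The blind forecast of 6.0 kcal/mol for the gap by which the nitro member would lie below the other, both barriers taken in electronic energy above the separated molecules at ωB97M-V/def2-TZVP//B3LYP-D3(BJ)/def2-SVP in the gas phase, came out 7.0 kcal/mol too small. In the calculation, the barrier in electronic energy above the separated molecules at ωB97M-V/def2-TZVP//B3LYP-D3(BJ)/def2-SVP in the gas phase of the nitro member lies 13.0 kcal/mol below that of the methoxy member. For comparison, the barrier in electronic energy above the separated molecules at B3LYP-D3(BJ)/def2-SVP in the gas phase for the nitro member, -0.4 kcal/mol, is lower than that for the methoxy member, 12.1 kcal/mol.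

Now look at each transition state. Charges are IAO charges and bond orders are Wiberg bond orders in the IAO basis, at B3LYP-D3(BJ)/def2-SVP. How far have the two forming bonds come? On average the two forming bonds stand at 42% of their change in bond order at the transition state of the methoxy member, and on average the two forming bonds stand at 37% of their change in bond order at the transition state of the nitro member. Where does that put each saddle point on the path? The transition state of the methoxy member is central, and the transition state of the nitro member is early. How evenly do the bonds change? The synchronicity at the transition state of the nitro member, 0.83, is smaller than that at the transition state of the methoxy member, 0.94. And where does each step end? The reaction energy in electronic energy between the separate, relaxed molecules of the two sides at ωB97M-V/def2-TZVP//B3LYP-D3(BJ)/def2-SVP in the gas phase for the nitro member, -37.2 kcal/mol, is lower than that for the methoxy member, -32.9 kcal/mol.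

Now take C4-C8, the bond on the atom that carries the changed group. On that atom, the charge on C8 at the transition state of the nitro member, -0.18 e, is more negative than that at the transition state of the methoxy member, 0.03 e. At its partner, the charge on C4 at the transition state of the nitro member, -0.16 e, is more positive than that at the transition state of the methoxy member, -0.20 e. Then turn to O6-C9, the bond at the methylene end of the alkene. On the oxygen, the charge on O6 at the transition state of the methoxy member, -0.43 e, is more negative than that at the transition state of the nitro member, -0.40 e. And at the methylene end itself, the charge on C9 at the transition state of the nitro member, -0.18 e, is more positive than that at the transition state of the methoxy member, -0.27 e.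

Does the charge on C9 at the transition state go along with the barrier here?

In this pair the lower barrier in electronic energy above the separated molecules at ωB97M-V/def2-TZVP//B3LYP-D3(BJ)/def2-SVP in the gas phase goes with the less negative charge on C9 at the transition state.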